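The structure is `Clc1c(C(F)(F)F)cccc1C(=O)N[C@@H:7]([C:4]([C:3](=[O:5])[NH:2][c:1]1[cH:8]c[nH]n1)=[O:6])C`. The walk starts at the benzene ring, where a chlorine sits between the carbon bearing a trifluoromethyl group and the carbon bearing an amide carbonyl. That amide nitrogen is bonded to C7, which also holds a methyl group and a hydrogen. C7 is bonded to C4, a ketone carbon carrying O6, and C4 is bonded to C3, an amide carbonyl carbon carrying O5. C3 is bonded to N2, the end of the chain, which carries H2 and the pyrazole ring through C1; C8 lies next to C1 in that ring. No bond forms or breaks: this is a turn around the carbon-nitrogen bond of an N-aryl amide. On C3 stand O5 and C4, and on N2 stand C1 and H2. The neural network potential OrbMol v2 provided both energies and geometries. The drawing leaves several questions open. Does N2 stay flat at the top of the path, or does it fold? How far does C3-N2 stretch there? Does the contact between H2 and O6 survive? Do C4-C3 and N2-C1 stay still while C3-N2 turns? What does the crossing cost, and where does it end?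

C1 and H2 trade places: C1 is on the side of O5 in the form it leaves, H2 in the form it reaches. At the transition state the torsion O5-C3-N2-H2 comes to 63°; it is about 180° in the form it leaves and about 0° in the form it reaches. The torsion angle O5-C3-N2-C1 runs from about 0° through -63° in the transition state to about -170°. At the transition state C1 and H2 straddle the carbonyl plane and lean toward O5. At the transition state C3-N2 stands at 1.43 Å; it is 1.35 Å in the form it leaves and 1.35 Å in the form it reaches. The sum of the three bond angles at N2 is 360° in the form it leaves, about 335° at the saddle and 360° in the form it reaches. At the saddle point C3-C4 comes to 1.54 Å; it is 1.54 Å in the form it leaves and 1.53 Å in the form it reaches. At the saddle point the contact H2···O6 comes to 3.3 Å; it is 2.2 Å in the form it leaves and 3.9 Å in the form it reaches. The potential mimics ωB97M-V with def2-TZVPD. C4-C3 turns as well on the way. The tilt about C4-C3, counted from flat, goes from about 0° in the form it leaves to about 25° in the transition structure and to about 55° in the form it reaches. A turn about N2-C1 comes with the motion. The departure from flat about N2-C1 runs from about 5° through about 50° at the saddle to about 0°. Barriers count from the starting minimum, in gas-phase electronic energy. The path crosses a 24.2 kcal/mol barrier. The path was followed from one initial conformer. The step ends 7.9 kcal/mol above its start, leaving a barrier of 16.3 kcal/mol for the way back. Only one of the two paths over the top was calculated.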